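Question: for the rearrangement `COC(=O)c1ccc(/[CH:3]=[CH:1]/[CH2:7][O:9][CH:6]=[CH2:8])cc1>>COC(=O)c1ccc([C@H:3]([CH2:8][CH:6]=[O:9])[CH:1]=[CH2:7])cc1`, what does a reading of the structures alone lead one to say about the barrier, the two critical distances and the position of the transition state, and what does the calculation give for each?

The forecaster thought at once of a sigmatropic shift in which six atoms, C3, C1, C7, O9, C6 and C8, act as one cyclic array. The drawn structures show what has to happen. The reactant `[CH2:8]=[CH:6][O:9][CH2:7]/[CH:1]=[CH:3]/c1ccc(C(=O)OC)cc1` carries a vinyl ether oxygen O9 on the methylene carbon C7, and C3 bears the aryl ring with its ester group. In the product `[CH2:7]=[CH:1][C@@H:3]([CH2:8][CH:6]=[O:9])c1ccc(C(=O)OC)cc1` the bond C8-C3 forms and O9-C7 breaks. C6-O9 rises to a double bond and C7-C1 rises to a double bond. C8-C6 drops to a single bond and C1-C3 drops to a single bond.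

The forecaster reasoned that the aryl ring is conjugated with the double bond at C3 in the reactant, and that the loss of this conjugation should cost energy. It thought that the same ring could steady whatever partial charge or radical character develops at C3, and that the ester group should weaken this help somewhat. The forecaster concluded that the barrier should lie a little above that of a simple allyl vinyl ether. It expected the oxygen-carbon bond to be further along in breaking than the carbon-carbon bond in forming, and it guessed both distances accordingly. The forecaster judged that the gain of a carbonyl group should make the step release energy, so that the saddle point should stand near the middle of the path.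

Now the optimised saddle point. The reacting atoms form a ring of six atoms in a chair shape, and the structure has a single imaginary frequency of 404i cm-1. The new carbon-carbon contact appears as C8-C3 measuring 2.38 Å at the transition state. The forecast of 2.30 Å for C8-C3 came out 0.08 Å too short, which counts as a hit. The ether linkage appears as O9-C7 measuring 1.99 Å. For this second distance, the forecast of 1.95 Å for O9-C7 came out 0.04 Å too short, which counts as a hit.

The next thing to ask is how far the bonds have come. A word on terms: by bond order is meant the Wiberg bond order in the IAO basis, by charge the IAO charge, at B3LYP-D3(BJ)/def2-SVP. The calculation finds C8-C3 with a bond order of 0.29 at the transition state and O9-C7 with a bond order of 0.37. Expressed as progress, C8-C3 stands at 30% of its change in bond order, and O9-C7 stands at 60% of its change in bond order. The two forming and breaking bonds have made 45% of their change in bond order on average. Regarding the position of the saddle point along the path, the blind forecast that the transition state would be central holds: the saddle point is central.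

What remains is the height of the climb. By convention, energies are given in enthalpy at ωB97M-V/def2-TZVP//B3LYP-D3(BJ)/def2-SVP in the gas phase, unless something else is named, and a barrier is counted from the reactant at its lowest located minimum. The rearrangement has a reaction energy in enthalpy between the separate, relaxed molecules of the two sides at ωB97M-V/def2-TZVP//B3LYP-D3(BJ)/def2-SVP in the gas phase that comes to -14.6 kcal/mol. Reaching the chair from the reactant takes a barrier of 31.8 kcal/mol in enthalpy above the reactant at its lowest located minimum at ωB97M-V/def2-TZVP//B3LYP-D3(BJ)/def2-SVP in the gas phase. The blind forecast of 28.0 kcal/mol for the barrier in enthalpy above the reactant at its lowest located minimum at ωB97M-V/def2-TZVP//B3LYP-D3(BJ)/def2-SVP in the gas phase came out 3.8 kcal/mol too low.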